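`C[O-:8].CC[CH:2](CC)[Br:6]`

Two bonds have to change in this reaction: O8-C2 forms and C2-Br6 breaks. The whole reaction, with labels on the reacting atoms, is `C[O-:8].CC[CH:2](CC)[Br:6]>>CC[CH:2](CC)[O:8]C.[Br-:6]`. The oxygen O8 belongs to methoxide, `C[O-:8]`, where it carries the formal negative charge and is bonded to one methyl group. The carbon C2 belongs to the bromide `CC[CH:2]([Br:6])CC`, where it holds one hydrogen, two ethyl groups and the bromine Br6. In the products O8 is bonded to C2 in the ether `CC[CH:2](CC)[O:8]C`, and Br6 has left as `[Br-]`, which now carries the negative charge. The count of bonds at C2 is thus the same on both sides of the arrow, and only the partner at one position has been exchanged.

The drawn structures leave several things open. How high does the energy stand at the top of the path? Where on the path does the transition state lie? Do the two bonds change together, or one after the other? Does the path pass through any intermediate stage?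

To follow two bonds along a path, a measure of each bond is needed beside its length: by bond order is meant the Wiberg bond order in the IAO basis, by charge the IAO charge. A convention for the energies is needed as well: energies are given in electronic energy at B3LYP-D3(BJ)/ma-def2-SVP (with p functions on hydrogen) in a conductor-like polarizable continuum model of acetonitrile, unless something else is named, and a barrier is counted from the complex of the two partners; the geometries were optimised in that medium too.

The walk starts at the reactant end, and the things to look at there are the distance from O8 to C2 and the state of the bond that C2 holds to Br6. In the calculation, at 1% of the stretch of the path in which the bonds change the electronic energy at B3LYP-D3(BJ)/ma-def2-SVP (with p functions on hydrogen) in a conductor-like polarizable continuum model of acetonitrile is 4.8 kcal/mol above the complex of the two partners, with O8-C2 at 2.80 Å (bond order 0.03), C2-Br6 at 2.15 Å (0.80).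

The next matter is the top of the path. On the question of its place, the transition state comes at 29% of the stretch of the path in which the bonds change. The climb itself amounts to a barrier in electronic energy above the complex of the two partners at B3LYP-D3(BJ)/ma-def2-SVP (with p functions on hydrogen) in a conductor-like polarizable continuum model of acetonitrile that comes to 7.7 kcal/mol. Single-point energies on the same geometries yield a barrier in electronic energy above the complex of the two partners at ωB97M-V/def2-TZVP//B3LYP-D3(BJ)/ma-def2-SVP (with p functions on hydrogen) in a conductor-like polarizable continuum model of acetonitrile that comes to 9.6 kcal/mol.

Beyond the top, attention goes to the same two distances at the product end, where the ether oxygen and the bromide ion can be inspected in turn. What is the length of the contact between O8 and C2 there, and what remains between C2 and Br6? Computed for that end, at 97% of the stretch of the path in which the bonds change the electronic energy at B3LYP-D3(BJ)/ma-def2-SVP (with p functions on hydrogen) in a conductor-like polarizable continuum model of acetonitrile is 28.2 kcal/mol below the complex of the two partners, with O8-C2 at 1.62 Å (bond order 0.83), C2-Br6 at 3.01 Å (0.03).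

Two questions remain, and they concern the way the changes are spread over the path. As for the number of stages, the path runs in one stage. As for the sequence of the two bond changes, along the path O8-C2 lags behind C2-Br6.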